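The bonds to be made and broken are named by the labels of the reaction as drawn: `CS[C:7](=[S:3])[O:4][c:2]1ccc(-c2ccc(Br)cc2)cc1>>CS[C:7]([S:3][c:2]1ccc(-c2ccc(Br)cc2)cc1)=[O:4]`. The step drawn here, read from left to right, is a 1,3 shift of an aryl group from oxygen to sulfur in O-aryl thiono compounds. The bond to be made is C2-S3, between the ring carbon C2 and the thione sulfur S3; the bond to be broken is C2-O4, between that same ring carbon and the oxygen O4. In the reactant, the central carbon C7 carries three substituents: S3 by a double bond, O4 by a single bond, and the sulfur of a methylthio group by a single bond. O4 bridges C7 and the ring carbon C2, and S3 is terminal, bonded to C7 alone. C2 belongs to a benzene ring and bears no hydrogen; its neighbours are two ring carbons and O4. The ring position para to C2 carries a second benzene ring through a carbon-carbon single bond, and that second ring has a bromine atom para to the link. No atom carries a formal charge on either side. At C7 the drawing changes two further bonds: C7-S3 drops to a single bond and O4-C7 rises to a double bond. In the product, the new C2-S3 bond makes S3 a bridge between C2 and C7, O4 is a terminal carbonyl oxygen, and C7 bears two sulfur atoms and that oxygen.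

Harmonic frequencies, geometries and energies all come from B3LYP-D3(BJ)/def2-SVP; an ideal gas, 1 atm, 298.15 K; both barriers are heights above the reactant at its lowest located minimum; throughout this class one molecule passes through the saddle point. A Gibbs free energy of activation adds to the electronic barrier the changes in zero-point energy, thermal enthalpy and, times minus the temperature, entropy. A correction of -0.3 kcal/mol leads from this step's barrier of 40.1 kcal/mol in electronic energy to 39.8 kcal/mol in free energy. A median correction of -1.1 kcal/mol comes from 253 counted steps of the class; the range -1.8 kcal/mol to -0.4 kcal/mol covers four of five; the step told here lies over that range. With 1.1 kcal/mol taken off, the electronic barrier met the barrier in free energy within 0.7 kcal/mol in at least four of five counted steps; the same serves for a further step of the class. The rule's answer for this step is 39.0 kcal/mol, the calculated barrier 39.8 kcal/mol; they part by 0.8 kcal/mol: outside the margin.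

How often such an estimate holds was counted on some computed cases of the class; for further cases it may hold less often.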